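The ring of atoms in which the bonds change at the saddle point of `CC(C)/[CH:2]=[S+:5]/[O-:7].CC/[CH:9]=[CH:4]\C>>CC[C@@H:9]1[C@H:2](C(C)C)[S:5][O:7][C@@H:4]1C` has five members, C2, S5, O7, C4 and C9, and its shape is endo, with methyl as the reference group. As drawn, from left to right, this step is a 1,3-dipolar cycloaddition of a sulfine (a thiocarbonyl oxide) to an alkene. This sulfine has two forms, and this step starts from the one with the larger group on carbon across from the oxygen; its barrier and reaction energy count from that form alone. The sulfine `CC(C)/[CH:2]=[S+:5]/[O-:7]` supplies three of the reacting atoms: C2 carries one hydrogen and an isopropyl group and is double-bonded to S5, which carries a formal positive charge and is singly bonded to O7, the site of a formal negative charge. The alkene `CC/[CH:9]=[CH:4]\C` supplies C9 and C4, joined by a double bond; C9 carries one hydrogen and an ethyl group, C4 carries one hydrogen and a methyl group, and the ethyl and methyl groups stand cis. Two bonds form: C2-C9 joins the carbon end of the sulfine to the ethyl-bearing alkene carbon, and O7-C4 joins the oxygen end to the methyl-bearing alkene carbon. C2-S5 drops to a single bond, and C9-C4 drops to a single bond. In `CC[C@@H:9]1[C@H:2](C(C)C)[S:5][O:7][C@@H:4]1C` the two new bonds complete a ring in which S5 and O7 carry no formal charge and C2, C9 and C4 are each a stereocentre. Both barriers count from the separated molecules, at B3LYP-D3(BJ)/def2-SVP, with geometries and harmonic frequencies of that level, as ideal gases at 298.15 K and 1 atm each; in this class two molecules meet at the saddle point. To reach a free energy of activation the electronic barrier is corrected for zero-point energy, for thermal enthalpy and, through minus the temperature times its change, for entropy. This step's barrier: 9.1 kcal/mol in electronic energy, 24.6 kcal/mol in free energy; the correction is +15.5 kcal/mol. Two molecules become one unit at the saddle point, so free motion turns into vibration: the entropy term alone comes to +14.6 kcal/mol. +14.9 kcal/mol is the median correction over 491 of the class's steps, and +14.0 kcal/mol to +15.8 kcal/mol holds four in five of them; the step told here lies inside that range. Adding 14.9 kcal/mol to the electronic barrier of each of these steps gave the one in free energy to within 0.9 kcal/mol in at least four cases in five: the margin to keep. For this step the sum is 24.0 kcal/mol, the computed barrier 24.6 kcal/mol: a gap of 0.6 kcal/mol, inside the margin. A basis as small as def2-SVP describes oxidised sulfur poorly. This step's electronic barrier is better taken from ωB97M-V/def2-TZVP, which on the same geometries gives 20.0 kcal/mol.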